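Which bonds have to be made and which broken in this step? You can read them off the labels in the reaction as drawn: `C/[C:9](=[CH:1]/[C:2](c1ccncc1)=[O:6])[O:3][SiH:7](C)C>>C[C:9](/[CH:1]=[C:2](/c1ccncc1)[O:6][SiH:7](C)C)=[O:3]`. As drawn, from left to right, this step is a 1,5-shift of a silyl group between the two oxygens of a silyl enol ether of a 1,3-dicarbonyl compound. What do you have at the start? The reactant is `C/[C:9](=[CH:1]/[C:2](=[O:6])c1ccncc1)[O:3][SiH:7](C)C`. Its silicon, Si7, carries one hydrogen and two methyl groups and is bound to O3. O3 is bound to C9, which also bears a methyl group and has a double bond to C1. C1 carries one hydrogen and is joined to C2. C2 has a double bond to O6 and bears a six-membered pyridine ring, linked through the ring carbon opposite the nitrogen.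

Now count along the chain from one oxygen to the other: O3, C9, C1, C2, O6. That makes five atoms, and the two oxygens at its ends are the two partners of silicon. What changes at silicon? O6-Si7 forms and O3-Si7 breaks, while Si7 keeps its hydrogen and both methyl groups. And what changes along the chain? C9-O3 rises to a double bond and O6-C2 drops to a single bond. C2-C1 rises to a double bond and C1-C9 drops to a single bond. No bond to the pyridine ring nitrogen changes, and none to the methyl group on C9. Neither side carries a formal charge.

What is new in the product, `C[C:9](=[O:3])/[CH:1]=[C:2](\[O:6][SiH:7](C)C)c1ccncc1`? C9 now bears a ketone oxygen, O3, and C2 now bears the silylated oxygen, O6, with the new double bond running from C1 to C2.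

The geometries come from B3LYP-D3(BJ)/def2-SVP; the barriers, electronic energies in the gas phase, count from the reactant at its lowest located minimum. The barrier of this step: 6.5 kcal/mol at B3LYP-D3(BJ)/def2-SVP; 6.7 kcal/mol at ωB97M-V/def2-TZVP; the move, +0.2 kcal/mol. Eight of ten of the 49 steps of its class computed alike show a move between -0.5 kcal/mol and +0.5 kcal/mol, with a median of +0.1 kcal/mol: this step lies inside that span. Between B3LYP-D3(BJ)/def2-SVP and ωB97M-V/def2-TZVP the class's median move is small, +0.1 kcal/mol: on a next step of this class computed alike it is the allowance that counts: 0.6 kcal/mol around the barrier at B3LYP-D3(BJ)/def2-SVP with the median added, as in eight of ten or more of these steps. On this step itself 6.5 kcal/mol with the median added gives 6.6 kcal/mol, 0.1 kcal/mol from the 6.7 kcal/mol at ωB97M-V/def2-TZVP: within that allowance.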